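Here is the step on our board: `[CH2:3]=[CH:9]COc1[c:7]c2N(C[C@@H](c2c2cnn(Cc3ccccc3)c12)CCl)C(OC(C)(C)C)=O>>n1(Cc2ccccc2)c2c(c3[C@@H](CCl)CN(C(=O)OC(C)(C)C)c3[c:7]3[C@@H:9]([CH2:3])COc23)cn1`. On the left, C7 is a ring carbon with no hydrogen, drawn as the radical centre. One neighbour of C7 bears the carbamate nitrogen and the other bears the ether oxygen. From that oxygen a methylene leads to C9, and C9 is joined by its double bond to the terminal carbon C3. On the right, C9-C7 forms and C3-C9 becomes single. The product carries the unpaired electron on C3. The change drawn is an attack of an aryl radical on an allyl group that closes a five-membered ring.

What should we expect from the structures alone? The forecaster reasoned that C7 would be very reactive, with its unpaired electron in an in-plane orbital of strong s character. It argued that the step would be strongly exothermic and the transition state early. The main cost should be bending the allyl arm out of the ring plane to bring C9 over the radical orbital. The forming ring should add some further cost. The forecaster expected a long forming bond at an early transition state. The short tether should keep that bond from being extremely long.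

Now let us look at the saddle point itself. The computed structure has C9-C7 at 2.30 Å in the transition structure. The guess of 2.29 Å for C9-C7 lay 0.01 Å too short. For the double bond of the allyl group we have C3-C9 of length 1.32 Å at the reactant end of the path, beside C3-C9 of length 1.34 Å in the transition structure and a C3-C9 distance of 1.48 Å in the path's last minimum. The new ring bond stands at a C9-C7 distance of 1.52 Å at the product end.

How high is the barrier? For the energies, the scale is gas-phase electronic energy, from the reactant-side minimum. Structures and energies come from OrbMol v2, which is a neural network potential. The calculation gives a barrier of 2.7 kcal/mol. The blind guess of 5.5 kcal/mol for the barrier ended up 2.8 kcal/mol too high. For the step as a whole we have a reaction energy that comes to -33.2 kcal/mol from one end of the path to the other. One starting conformer stands behind the barrier. The potential was fitted to ωB97M-V/def2-TZVPD.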